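Two nitrile oxides, `[CH:8]#[N+:1][O-:7]` and `[O-:7][N+:1]#[C:8]Cl`, add here to the same partner, `[CH2:6]=[CH:4]C(=O)c1ccco1`, a vinyl ketone whose carbonyl carbon joins C4 to a furan ring. As drawn, the new bonds are C8-C6 and O7-C4, and they close a ring of five atoms: C8, N1, O7, C4 and C6. The carbonyl group sits on C4, an atom that gains a bond to O7, while C6 is the unsubstituted end of the alkene. The one change is the group on C8, hydrogen in one member and chlorine in the chloro member. That group stands directly on an atom that gains a bond.

From the structures alone, one would expect this change to act on the electrons of the dipole. The forecaster reasoned that chlorine would pull electron density from the dipole and lower both of its frontier orbitals. The forecaster judged the enone to be electron-poor, and it reasoned that the dipole's filled orbital would pair mainly with the enone's empty orbital. It thought that a lowered filled orbital would weaken this interaction. It expected the chlorine lone pairs to push back in part through conjugation, but that conjugation should also stabilize the linear dipole and make bending it more costly. The forecaster concluded that the chloro member would need a slightly higher barrier than the hydrogen member.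

What follows is electronic energy at ωB97M-V/def2-TZVP on geometries from B3LYP-D3(BJ)/def2-SVP in the gas phase wherever nothing else is named, with each barrier counted from the separated molecules. The blind forecast that the hydrogen member would have the lower barrier does not hold: the barrier in electronic energy above the separated molecules at ωB97M-V/def2-TZVP//B3LYP-D3(BJ)/def2-SVP in the gas phase for the hydrogen member, 10.5 kcal/mol, is higher than that for the chloro member, 5.4 kcal/mol. On the size of the gap, the blind forecast of 1.5 kcal/mol for the gap by which the hydrogen member would lie below the other, both barriers taken in electronic energy above the separated molecules at ωB97M-V/def2-TZVP//B3LYP-D3(BJ)/def2-SVP in the gas phase, came out 6.6 kcal/mol too large. In the calculation, the barrier in electronic energy above the separated molecules at ωB97M-V/def2-TZVP//B3LYP-D3(BJ)/def2-SVP in the gas phase of the chloro member lies 5.1 kcal/mol below that of the hydrogen member.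

By bond order is meant the Wiberg bond order in the IAO basis, by charge the IAO charge, at B3LYP-D3(BJ)/def2-SVP. The group stands on C8. The next bond to ask about is C8-C6, the new bond at that atom. Here the share of its change in bond order that C8-C6 has made at the transition state of the chloro member, 25%, is smaller than that at the transition state of the hydrogen member, 32%. The atom carrying the group comes next, and for it the charge on C8 at the transition state of the chloro member, -0.06 e, is more positive than that at the transition state of the hydrogen member, -0.13 e. Turning to the second new bond and the remaining atoms, the two members are about the same in the share of its change in bond order that O7-C4 has made, the charge on O7, the charge on C6 and the charge on C4, all at the transition state. As for the position of the saddle point on the path, the transition state is early in both members.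

The step ends in the ring of `O=C(c1ccco1)[C@@H]1CC=NO1` or of `O=C(c1ccco1)[C@H]1CC(Cl)=NO1`, and between the two sides of each reaction the reaction energy in electronic energy between the separate, relaxed molecules of the two sides at ωB97M-V/def2-TZVP//B3LYP-D3(BJ)/def2-SVP in the gas phase for the chloro member, -58.9 kcal/mol, is lower than that for the hydrogen member, -47.3 kcal/mol. A second pair of barriers stands beside the first: the barrier in electronic energy above the separated molecules at B3LYP-D3(BJ)/def2-SVP in the gas phase for the hydrogen member, 5.7 kcal/mol, is higher than that for the chloro member, 0.6 kcal/mol.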